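Student: How high is the barrier of this step, and how far does that number differ from one level of theory to another?

Tutor: Let's begin with the drawing, and with what sits on each reacting atom: `c1c[c:3]([B:7]2OCCO2)co1.C[C:8](=[O:5])[OH:9]>>c1c[cH:3]co1.C[C:8]([O:5][B:7]1OCCO1)=[O:9]`. On the left, C3 is a carbon of a five-membered ring that contains one oxygen. C3 carries B7, and B7 belongs to a second five-membered ring, in which the boron is bound to two oxygens. In the acid, C8 carries a methyl group and two oxygens: O5, drawn with a double bond, and O9, which bears H9. Reading across the arrow, two bonds form, B7-O5 and C3-H9, and two break, B7-C3 and H9-O9. In the same step, C8-O5 drops to a single bond and O9-C8 rises to a double bond.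

The step drawn here, read from left to right, is a protonolysis of a carbon-boron bond by a carboxylic acid through a six-membered ring. At the saddle point, the reacting atoms C3, B7, O5, C8, O9 and H9 form that ring of six atoms. The saddle point and the minima on both sides were optimised at B3LYP-D3(BJ)/def2-SVP, and the other two levels are single points on those geometries. Two questions are open. How high is the saddle point, and how far does each figure differ from level to level?

Barriers are counted from the separated molecules; unless something else is named they are given in electronic energy, in the gas phase, at B3LYP-D3(BJ)/def2-SVP. For the climb from the two molecules to the saddle point, the calculation gives a barrier of 13.6 kcal/mol in electronic energy above the separated molecules at B3LYP-D3(BJ)/def2-SVP in the gas phase. The step as a whole comes with a reaction energy in electronic energy between the separate, relaxed molecules of the two sides at B3LYP-D3(BJ)/def2-SVP in the gas phase that comes to -13.4 kcal/mol.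

Now keep those structures and change the level, taking the two single points one after the other. What does M06-2X/def2-TZVP make of the same saddle point? Its single point yields a barrier of 19.3 kcal/mol in electronic energy above the separated molecules at M06-2X/def2-TZVP//B3LYP-D3(BJ)/def2-SVP in the gas phase. For the whole step, the same structures carry a reaction energy in electronic energy between the separate, relaxed molecules of the two sides at M06-2X/def2-TZVP//B3LYP-D3(BJ)/def2-SVP in the gas phase that comes to -14.2 kcal/mol. Set against B3LYP-D3(BJ)/def2-SVP, M06-2X/def2-TZVP//B3LYP-D3(BJ)/def2-SVP raises the barrier, counted from the separated molecules, by 5.7 kcal/mol, both in electronic energy in the gas phase.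

That leaves ωB97X-D/def2-TZVP. Here the saddle point stands at a barrier of 21.3 kcal/mol in electronic energy above the separated molecules at ωB97X-D/def2-TZVP//B3LYP-D3(BJ)/def2-SVP in the gas phase. The two sides of the step are separated by a reaction energy in electronic energy between the separate, relaxed molecules of the two sides at ωB97X-D/def2-TZVP//B3LYP-D3(BJ)/def2-SVP in the gas phase that comes to -11.3 kcal/mol. Set against B3LYP-D3(BJ)/def2-SVP, ωB97X-D/def2-TZVP//B3LYP-D3(BJ)/def2-SVP raises the barrier, counted from the separated molecules, by 7.7 kcal/mol, both in electronic energy in the gas phase.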